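Five molecules differ in one group and all meet the same molecule: what else changes from member to member along with the height of the barrier?

A sceptic asks what is shared before asking what differs. The methoxymethyl member gives the reaction as drawn: `COC[C:1]#[N+:3][CH2-:8].c1coc([C:6]#[N:4])n1>>COC[C:1]1=[N:3][CH2:8][N:4]=[C:6]1c1ncco1`. The chain C1, N3, C8 is drawn with a triple bond on the C1 side and a single bond on the C8 side, with a formal positive charge on N3 and a formal negative charge on C8. The other reactant, `[N:4]#[C:6]c1ncco1`, carries a five-membered ring with one oxygen and one nitrogen. Its cyano group brings in C6 and N4. Which atoms meet? Two bonds form: C1-C6 and C8-N4. C6-N4 and C1-N3 are each drawn triple on the left and double on the right. The product `COC[C:1]1=[N:3][CH2:8][N:4]=[C:6]1c1ncco1` carries two five-membered rings. The new one is made of C1, N3, C8, N4 and C6. These labels name the same atoms in all five members, and the molecule with the cyano group stays the same throughout.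

What differs, then, and does it touch a reacting atom or stand at a distance? The group on C1 is what varies, and it is bonded directly to an atom that takes up a new bond. C8, at the other end of the chain, bears two hydrogens in every member.

Which members share what? As drawn, they fall into two groups. In two of them a saturated carbon is bonded to C1: the methoxymethyl member, already drawn, and the isopropyl member, `[CH2-:8][N+:3]#[C:1]C(C)C`. In the other three a phenyl ring is bonded to C1. These are the pentafluorophenyl member `[CH2-:8][N+:3]#[C:1]c1c(F)c(F)c(F)c(F)c1F`, with fluorine on all five free ring positions, the 4-methylphenyl member `[CH2-:8][N+:3]#[C:1]c1ccc(C)cc1` and the 4-acetylphenyl member `[CH2-:8][N+:3]#[C:1]c1ccc(C(C)=O)cc1`. In these last two the methyl or acetyl group stands on the ring carbon opposite the one bonded to C1.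

A drawing gives structures and leaves heights open. One convention has to stand before any energy. The setting, unless another is named: electronic energy, ωB97M-V/def2-TZVP//B3LYP-D3(BJ)/def2-SVP, the gas phase, with a barrier measured from the separated molecules.

How high, then, is the barrier of each member? In the calculation, in rising order of the barrier in electronic energy above the separated molecules at ωB97M-V/def2-TZVP//B3LYP-D3(BJ)/def2-SVP in the gas phase: the isopropyl member, 0.4 kcal/mol; the methoxymethyl member, 1.9 kcal/mol, and the pentafluorophenyl member, 2.2 kcal/mol, about the same; the 4-methylphenyl member, 3.3 kcal/mol, and the 4-acetylphenyl member, 3.4 kcal/mol, about the same. How wide a spread is that, and does it change with the method? Across the five members the calculation gives a range of 3.0 kcal/mol between the lowest and the highest value of the barrier in electronic energy above the separated molecules at ωB97M-V/def2-TZVP//B3LYP-D3(BJ)/def2-SVP in the gas phase in the series. Beside that stands a range of 3.8 kcal/mol between the lowest and the highest value of the barrier in electronic energy above the separated molecules at B3LYP-D3(BJ)/def2-SVP in the gas phase in the series.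

A barrier answers one question and opens the next: which other quantity changes along with it? A sceptic tests each candidate by itself, with its values for all five members in view. Take the energy of the whole reaction. For the five computed reactions, in rising order of the reaction energy in electronic energy between the separate, relaxed molecules of the two sides at ωB97M-V/def2-TZVP//B3LYP-D3(BJ)/def2-SVP in the gas phase: the isopropyl member, -73.6 kcal/mol; the pentafluorophenyl member, -70.9 kcal/mol, and the methoxymethyl member, -70.3 kcal/mol, about the same; the 4-acetylphenyl member, -68.3 kcal/mol, and the 4-methylphenyl member, -67.5 kcal/mol, about the same. Does the reaction energy go along with the barrier here?

Among the five members, in every pair that differs in both, the lower barrier in electronic energy above the separated molecules at ωB97M-V/def2-TZVP//B3LYP-D3(BJ)/def2-SVP in the gas phase goes with the lower reaction energy between the separate, relaxed molecules of the two sides.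

Next comes the structure at the saddle point. Definitions have to stand before any word on how far the bonds have come. Charges are IAO charges and bond orders are Wiberg bond orders in the IAO basis, at B3LYP-D3(BJ)/def2-SVP. How far along the path does the saddle point lie? By the computed path, the transition state is early in all five members.

Two distances have to be known for each member, one for each new bond. C1-C6 stands next to the group that varies. The two members with a saturated carbon on C1 show a C1-C6 distance of 2.22 Å at the transition state of the methoxymethyl member and a C1-C6 distance of 2.27 Å at the transition state of the isopropyl member. The three with a phenyl ring on C1 show a C1-C6 distance of 2.24 Å at the transition state of the pentafluorophenyl member, a C1-C6 distance of 2.23 Å at the transition state of the 4-methylphenyl member and a C1-C6 distance of 2.23 Å at the transition state of the 4-acetylphenyl member.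

What of C8-N4, across N3 from the group? In the optimised structures, in rising order of the length of C8-N4 at the transition state: the 4-acetylphenyl member, 2.42 Å, and the 4-methylphenyl member, 2.42 Å, about the same; the pentafluorophenyl member, 2.49 Å; the methoxymethyl member, 2.60 Å, and the isopropyl member, 2.63 Å, about the same. And the C8-N4 distance at the transition state, does it go along with the barrier?

Among the five members, in every pair that differs in both, the lower barrier in electronic energy above the separated molecules at ωB97M-V/def2-TZVP//B3LYP-D3(BJ)/def2-SVP in the gas phase goes with the longer C8-N4 distance at the transition state; in one further pair the barrier differs though that distance does not.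

One quantity remains: the charge on C8, the atom drawn with a formal negative charge in each reactant. Five values have to stand side by side. The saddle points of the two members with a saturated carbon on C1 carry -0.19 e on C8 at the transition state of the isopropyl member and -0.18 e on C8 at the transition state of the methoxymethyl member. For the three with a phenyl ring, the calculation has -0.16 e on C8 at the transition state of the 4-methylphenyl member, -0.15 e on C8 at the transition state of the 4-acetylphenyl member and -0.15 e on C8 at the transition state of the pentafluorophenyl member. Does the charge on C8 go along with the barrier?

Among the five members, in every pair that differs in both, the lower barrier in electronic energy above the separated molecules at ωB97M-V/def2-TZVP//B3LYP-D3(BJ)/def2-SVP in the gas phase goes with the more negative charge on C8 at the transition state; in four further pairs the barrier differs though that charge does not.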